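The bonds to be made and broken in `COC(=O)[C:5]1=[C:9](C=O)[C@@H:4]2O[C@H:7]1[CH:3]=[CH:6]2>>COC(=O)[c:5]1[c:9](C=O)[cH:4]o[cH:7]1.[CH:6]#[CH:3]` come to this: none forms, and C4-C6 and C7-C3 break. The reactant `COC(=O)[C:5]1=[C:9](C=O)[C@H:4]2[CH:6]=[CH:3][C@@H:7]1O2` is a bicycle in which C4 and C7 are the bridgeheads, each with one hydrogen, and a single oxygen atom bridges them. Two carbon links join the same bridgeheads: C9 and C5 on one side, C6 and C3 on the other. The drawn double bonds lie in those links, one each, at C9-C5 and C3-C6. C9 bears the formyl group, C5 bears the ester group, and C3 and C6 carry one hydrogen each. Read around the carbons alone, C4, C9, C5, C7, C3 and C6 make a six-membered ring, and each carbon link lies in a five-membered ring with the oxygen atom.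

When C4-C6 and C7-C3 break, the link of C3 and C6 stands apart from the rest as `[CH:6]#[CH:3]`, ethyne. What remains is the five-membered ring of C4, C9, C5, C7 and the oxygen atom, which is `COC(=O)[c:5]1[cH:7]o[cH:4][c:9]1C=O`, a furan with the ester group on C5 and the formyl group on C9. One molecule goes in and two come out. The oxygen atom keeps both its bonds, to C4 and to C7, and each of these carbons keeps its hydrogen. Four bonds stay in place and change their order as drawn. C4-C9 rises to a double bond, C5-C7 rises to a double bond, C9-C5 drops to a single bond, and C3-C6 rises to a triple bond. So the drawn double bond between the two substituted carbons gives way to two double bonds that flank it, and the link without substituents ends as the triple bond of ethyne. Read from right to left, the arrow is the addition of ethyne across C4 and C7 of the furan.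

Each number in a solvent rests on single points at the gas-phase geometries, in electronic energy at B3LYP-D3(BJ)/def2-SVP, and is set against the gas phase; the barrier is counted from the minimum at the reactant end of the path; up to 0.5 kcal/mol counts as about the same. For this cleavage the calculation finds a barrier of 36.7 kcal/mol in the gas phase. The conductor-like model lowers the barrier by 0.1 kcal/mol in acetonitrile and leaves it unchanged to the tenth of a kcal/mol in toluene: both count as about the same as in the gas phase. SMD raises the barrier by 1.2 kcal/mol in acetonitrile and raises it by 1.5 kcal/mol in toluene. Between the conductor-like model and SMD the barrier differs most for toluene: by 1.5 kcal/mol, SMD's being the higher. By charge is meant the IAO charge. The labelled atoms are the carbons C3, C4, C5, C6, C7 and C9 of the reactant as drawn, and at them C4-C6 and C7-C3 break, C4-C9 and C5-C7 rise to double bonds, C9-C5 drops to a single bond and C3-C6 rises to a triple bond. The labelled atoms bear 0.19 e more charge, whatever its sign, at the transition state than at the reactant end of the path. Take 100 steps computed alike whose labelled atoms bear over 0.10 e more charge, signs aside, at the transition state: acetonitrile in the conductor-like model lowers the barrier in 62 of them, leaves it about the same in 21 and raises it in 17; this step is among the 21 with about the same barrier; in SMD acetonitrile raises this step's barrier.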